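The question is which of the two ring closures between an aryl azide and a nitroalkene has the lower barrier, and how their transition states compare.

In the azide `N#Cc1ccc([N:7]=[N+:2]=[N-:5])cc1` the aryl ring, which carries a cyano group, sits on N7, N2 is the central nitrogen and N5 is the bare terminal one. In the alkene `C[C:1](C)=[CH:9][N+](=O)[O-]` the double bond joins C1, which bears two methyl groups, to C9, which bears the nitro group and one hydrogen. Either end of the azide chain can reach either end of the double bond, so a five-membered ring can close in two orientations, and two new bonds form in each. The nitro-bearing carbon at substituted nitrogen path forms N7-C9 and N5-C1: `N#Cc1ccc([N:7]=[N+:2]=[N-:5])cc1.C[C:1](C)=[CH:9][N+](=O)[O-]>>C[C:1]1(C)[N:5]=[N:2][N:7](c2ccc(C#N)cc2)[C@@H:9]1[N+](=O)[O-]`. The nitro-bearing carbon at terminal nitrogen path forms N7-C1 and N5-C9: `N#Cc1ccc([N:7]=[N+:2]=[N-:5])cc1.C[C:1](C)=[CH:9][N+](=O)[O-]>>C[C:1]1(C)[N:7](c2ccc(C#N)cc2)[N:2]=[N:5][C@@H:9]1[N+](=O)[O-]`. In both products the ring holds C1, C9, N5, N2 and N7, and the nitro group stays on C9. In both paths C1-C9 and N2-N7 drop to single bonds.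

From these structures the forecaster reasoned that the nitro group would leave the largest empty lobe of the alkene on C1. The forecaster judged that the cyano group would leave the azide the electron-rich partner. It reasoned, mistakenly, that the occupied orbital of the azide would be concentrated on N5, when in an azide that orbital is larger on the substituted nitrogen, here N7. It thought, also mistakenly, that the aryl ring would make N7 the less nucleophilic end, when N7 is the more nucleophilic one. On those premises the forecaster expected that the main orbital pairing would join N5 to C1 and N7 to C9. The forecaster argued that the two methyl groups on C1 should stay clear of the aryl ring on N7. The forecaster expected that the nitro-bearing carbon at substituted nitrogen path would have the lower barrier by a clear gap.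

Unless the sentence names something else, read every energy as electronic energy at ωB97M-V/def2-TZVP on geometries from B3LYP-D3(BJ)/def2-SVP in the gas phase and every barrier as measured from the separated molecules. The blind forecast that the nitro-bearing carbon at substituted nitrogen path would have the lower barrier does not hold: the barrier in electronic energy above the separated molecules at ωB97M-V/def2-TZVP//B3LYP-D3(BJ)/def2-SVP in the gas phase on the nitro-bearing carbon at substituted nitrogen path, 20.6 kcal/mol, is higher than that on the nitro-bearing carbon at terminal nitrogen path, 19.2 kcal/mol. Now the size of the gap. The blind forecast of 4.0 kcal/mol for the gap by which the nitro-bearing carbon at substituted nitrogen path would lie below the other, both barriers taken in electronic energy above the separated molecules at ωB97M-V/def2-TZVP//B3LYP-D3(BJ)/def2-SVP in the gas phase, came out 5.4 kcal/mol too large.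

The two transition states are taken one at a time. Charges are IAO charges and bond orders are Wiberg bond orders in the IAO basis, at B3LYP-D3(BJ)/def2-SVP. The transition state is early in both paths. Among the forming bonds, N5-C1 at the transition state of the nitro-bearing carbon at substituted nitrogen path, 2.00 Å, is shorter than N7-C9, 2.15 Å. The rival structure has 2.13 Å for N7-C1 and 2.10 Å for N5-C9 at the transition state of the nitro-bearing carbon at terminal nitrogen path. There, N5-C9 and N7-C1 are about equally far along at the transition state of the nitro-bearing carbon at terminal nitrogen path.

Put side by side, the barrier in electronic energy above the separated molecules at ωB97M-V/def2-TZVP//B3LYP-D3(BJ)/def2-SVP in the gas phase of the nitro-bearing carbon at substituted nitrogen path lies 1.4 kcal/mol above that of the nitro-bearing carbon at terminal nitrogen path. The nitro-bearing carbon at terminal nitrogen path is favoured over the nitro-bearing carbon at substituted nitrogen path, of the paths computed.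

The charges at the reacting atoms are the next contrast, beginning with the nitrogen that carries the aryl ring. The charge on N7 at the transition state of the nitro-bearing carbon at substituted nitrogen path, -0.16 e, is more positive than that at the transition state of the nitro-bearing carbon at terminal nitrogen path, -0.19 e. Next comes N5 with a charge of -0.14 e at the transition state of the nitro-bearing carbon at substituted nitrogen path. Its counterpart in the rival structure is N5 with a charge of -0.12 e at the transition state of the nitro-bearing carbon at terminal nitrogen path. The alkene carbons come next, with C1 with a charge of 0.06 e at the transition state of the nitro-bearing carbon at substituted nitrogen path and C9 with a charge of -0.09 e. The rival structure has C1 with a charge of 0.10 e at the transition state of the nitro-bearing carbon at terminal nitrogen path and C9 with a charge of -0.13 e.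

The two ring products are compared next. The reaction energy in electronic energy between the separate, relaxed molecules of the two sides at ωB97M-V/def2-TZVP//B3LYP-D3(BJ)/def2-SVP in the gas phase on the nitro-bearing carbon at terminal nitrogen path, -26.2 kcal/mol, is higher than that on the nitro-bearing carbon at substituted nitrogen path, -33.6 kcal/mol. Finally, the barrier in electronic energy above the separated molecules at B3LYP-D3(BJ)/def2-SVP in the gas phase on the nitro-bearing carbon at terminal nitrogen path, 14.1 kcal/mol, and that on the nitro-bearing carbon at substituted nitrogen path, 14.5 kcal/mol, are about the same.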